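I start with what the forecaster could see, and what it could not. It had the structures, the bonds that change, the level and the medium. It had no number from the calculation. I take the same drawing and read it slowly: `[CH2:4]=[O+:9][O-:7].C[C:8](c1ccccc1)=[CH2:6]>>C[C@:8]1(c2ccccc2)[CH2:4][O:9][O:7][CH2:6]1`.

The step drawn here, read from left to right, is a 1,3-dipolar cycloaddition of a carbonyl oxide to an alkene.

Partner A is `[CH2:4]=[O+:9][O-:7]`, which bears C4, O7 and O9, and partner B is `[CH2:6]=[C:8](C)c1ccccc1`, which bears C6 and C8.

I read the structures atom by atom. The three atoms of the dipole are C4, O9 and O7. O9 is the middle atom and bears the plus charge. O7 is the end atom and bears the minus charge. C4 is the other end, a methylene carbon. On the alkene, C6 is a bare methylene end. C8 bears the methyl group and the phenyl group and carries no hydrogen.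

Now the changes. Two bonds form, C4-C8 and O7-C6. C4-O9 drops to a single bond. C8-C6 drops to a single bond too. The product is a ring of five atoms. I walk round it: C8, C4, O9, O7, C6, and back to C8. The two oxygens are neighbours in that ring. In the product C8 is joined to four carbons.

I turn to the forecaster's reasoning. The forecaster reasoned that C6 would be the nucleophilic end of the alkene. It reasoned this because positive character would then sit on C8, a tertiary and benzylic carbon. It mistook O7 for the electrophilic end of the dipole; in a carbonyl oxide that end is the carbon, here C4. The forecaster concluded that the O7-C6 distance would already be fairly short at the saddle point. It expected the C4-C8 distance to stay long at the substituted carbon. The forecaster argued that this high-energy dipole should add to this electron-rich alkene over a low barrier. It expected the phenyl and methyl groups to lower that barrier further. The forecaster judged that the transition state would be early and reactant-like.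

Now the calculation. I begin with the saddle point itself. It has a single imaginary frequency of 230i cm-1. Along the path the bonds change in one stage.

How far apart are the carbons? The optimised structure has C4-C8 at 2.42 Å at the transition state. The forecast of 2.65 Å for C4-C8 is 0.23 Å longer than the calculated value. For scale, the ring has C4-C8 at 1.56 Å at the product end of the path.

I move to the carbon-oxygen contact. The saddle point carries O7-C6 at 2.35 Å at the transition state. The forecast of 2.05 Å for O7-C6 is 0.30 Å shorter than the calculated value. For scale again, the ring has O7-C6 at 1.42 Å at the product end of the path.

Next I need energies. Barriers are counted from the separated molecules; unless something else is named they are given in electronic energy, in the gas phase, at PBE0-D3(BJ)/def2-TZVP//B3LYP-D3(BJ)/def2-SVP. I settle the whole step before the barrier. The calculation has a reaction energy in electronic energy between the separate, relaxed molecules of the two sides at PBE0-D3(BJ)/def2-TZVP//B3LYP-D3(BJ)/def2-SVP in the gas phase that comes to -66.3 kcal/mol.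

What does it cost to bend each partner into its saddle-point shape? The electronic distortion energy of partner A at B3LYP-D3(BJ)/def2-SVP in the gas phase, 4.0 kcal/mol, is larger than that of partner B, 2.6 kcal/mol. Against that cost stands an electronic interaction energy of -12.9 kcal/mol between the two distorted partners at the transition state at B3LYP-D3(BJ)/def2-SVP in the gas phase.

Now the height. The climb from the complex comes to a 2.0 kcal/mol barrier in electronic energy above the complex of the two partners at PBE0-D3(BJ)/def2-TZVP//B3LYP-D3(BJ)/def2-SVP in the gas phase. From the separated molecules the step has a -3.7 kcal/mol barrier in electronic energy above the separated molecules at PBE0-D3(BJ)/def2-TZVP//B3LYP-D3(BJ)/def2-SVP in the gas phase. The blind forecast of 4.5 kcal/mol for the barrier in electronic energy above the separated molecules at PBE0-D3(BJ)/def2-TZVP//B3LYP-D3(BJ)/def2-SVP in the gas phase lies 8.2 kcal/mol over the calculated value. The separated molecules first bind to a complex that lies 5.7 kcal/mol below them; the saddle point lies above that complex and below the separated molecules: hence the minus sign.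

I look at the frontier orbitals next. Partner A has the HOMO of partner A at -6.7 eV at B3LYP-D3(BJ)/def2-SVP and the LUMO of partner A at -2.6 eV at B3LYP-D3(BJ)/def2-SVP. Partner B has the HOMO of partner B at -6.2 eV at B3LYP-D3(BJ)/def2-SVP and the LUMO of partner B at -0.9 eV at B3LYP-D3(BJ)/def2-SVP. The gap from the HOMO of partner A to the LUMO of partner B at B3LYP-D3(BJ)/def2-SVP, 5.8 eV, is larger than the gap from the HOMO of partner B to the LUMO of partner A at B3LYP-D3(BJ)/def2-SVP, 3.7 eV.

One question remains: how far have the bonds come? I fix the terms. Bond orders are Wiberg bond orders in the IAO basis and charges are IAO charges, at B3LYP-D3(BJ)/def2-SVP. Charge moves between the two partners: partner B has given up 0.05 e of charge at the transition state, and partner A has taken up 0.05 e of charge at the transition state.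

Then the bonds themselves. The two new contacts stand at C4-C8 with a bond order of 0.21 at the transition state and O7-C6 with a bond order of 0.22. The two drawn double bonds stand at C4-O9 with a bond order of 1.43 and C8-C6 with a bond order of 1.61. I also check the motion across the barrier: C4-C8 makes up 56% of the stretching of the two forming bonds in the imaginary mode, and O7-C6 makes up 44% of the stretching of the two forming bonds in the imaginary mode. I put the progress on a scale. C4-C8 stands at 19% of its change in bond order at the transition state, and O7-C6 stands at 20% of its change in bond order. The two forming bonds have made 20% of their change in bond order on average. The blind forecast that the transition state would be early holds: the saddle point is early.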